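`CC(=O)[N-:9]/[N+:4](C)=[N:1]/C.CC(C)[C:7]#[CH:5]`

Which bonds change when these two molecules react, and how high is the barrier?

Good question, and we can take it slowly. Start with the ring of five reacting atoms, N9, N4, N1, C5 and C7, which you can trace through the reaction as drawn: `CC(=O)[N-:9]/[N+:4](C)=[N:1]/C.CC(C)[C:7]#[CH:5]>>CC(=O)[N:9]1[N:4](C)[N:1](C)[CH:5]=[C:7]1C(C)C`. As drawn, from left to right, this step is a 1,3-dipolar cycloaddition of an azimine to an alkyne.

Read the left side atom by atom. N9 carries the acetyl group and a negative formal charge. N4, the middle nitrogen of the chain, carries a methyl group and a positive formal charge. N1 carries the other methyl group and is drawn with a double bond to N4. In the alkyne, C5 is the terminal carbon with its hydrogen, C7 carries the isopropyl group, and C5-C7 is drawn as a triple bond.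

Now read the right side. Two new bonds stand there: N1-C5 forms and N9-C7 forms, so the five atoms close into a ring. N1-N4 drops to a single bond. C5-C7 is drawn as a double bond in the ring. The formal charges on N9 and N4 are gone, and each group stays on the atom that carried it on the left.

That much the drawing tells you. What it leaves open is where on the path the transition state stands, how high it is, and what the two new bonds look like along the way. For those we turn to the calculation. Here, barriers are counted from the complex of the two partners; unless something else is named they are given in electronic energy, in the gas phase, at B3LYP-D3(BJ)/def2-SVP. Also, the charges are IAO charges and the bond orders are of Wiberg's kind, in the IAO basis.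

Now follow the path from the reactant end. Where does the transition state lie? The transition state lies at 39% of the stretch of the path in which the bonds change. Judged by how far the bond changes have come, the transition state is early.

How high is the barrier? The calculation arrives at a barrier in electronic energy above the complex of the two partners at B3LYP-D3(BJ)/def2-SVP in the gas phase that comes to 13.1 kcal/mol. Beside it stands a barrier in electronic energy above the complex of the two partners at ωB97M-V/def2-TZVP//B3LYP-D3(BJ)/def2-SVP in the gas phase that comes to 16.8 kcal/mol.

Look now at N1 and C5, and at N9 and C7: how far apart do they stand at the transition state? At 39% of the stretch of the path in which the bonds change the electronic energy at B3LYP-D3(BJ)/def2-SVP in the gas phase is 13.1 kcal/mol above the complex of the two partners, with N1-C5 at 2.09 Å (bond order 0.36), N9-C7 at 2.30 Å (0.25). The path has a single stage.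

Stay with the same four atoms and go on along the path. What do N1-C5 and N9-C7 show by then? At 99% of the stretch of the path in which the bonds change the electronic energy at B3LYP-D3(BJ)/def2-SVP in the gas phase is 35.7 kcal/mol below the complex of the two partners, with N1-C5 at 1.44 Å (bond order 1.07), N9-C7 at 1.57 Å (0.90).

At 99% of that stretch the path is not yet at its end: the energy there lies 16.5 kcal/mol above the minimum at the product end of the path. For the step, the calculation gives a reaction energy in electronic energy between the minima at the two ends of the path at B3LYP-D3(BJ)/def2-SVP in the gas phase that comes to -52.2 kcal/mol.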